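In `CO[C:1]1=[C:9](OC)[C@@H:8](c2ccco2)[C:6]1=O>>CO[C:1](/[C:9](OC)=[CH:8]\c1ccco1)=[C:6]=O` the one bond to be broken is C6-C8; C6-C1 gains double-bond character, C9-C8 gains double-bond character, and C1-C9 drops to a single bond. The step drawn here, read from left to right, is an electrocyclic ring opening of a cyclobutenone to a vinylketene. The reactant `CO[C:1]1=[C:9](OC)[C@@H:8](c2ccco2)[C:6]1=O` is a four-membered carbocycle whose ring runs C1, C9, C8, C6 and back to C1. C6 is the carbonyl carbon of that ring, bonded to its oxygen and to the ring neighbours C1 and C8. C1 and C9 are the two alkene carbons of the ring, and each carries a methoxy group through its oxygen. C8 is the one saturated ring carbon and the one stereocentre of the molecule: it bears a hydrogen and a furan ring, attached through the furan carbon next to the furan oxygen. The furan ring and both methoxy groups stand outside the list of bonds that change, and each stays on the carbon that bore it in the reactant. The product `CO[C:1](=[C:6]=O)/[C:9](=[CH:8]\c1ccco1)OC` has an open chain of four carbons, C6, C1, C9 and C8, in place of the four-membered ring. New in it are the ketene unit, in which C6 bears C1 and the oxygen through two double bonds, and the alkene C9-C8. C1 now bears the methoxy group, C6 and C9. C8 now bears its hydrogen and the furan ring, and the alkene is drawn with the furan ring on the same side as C1.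
Both barriers are electronic energies in the gas phase, counted from the minimum at the reactant end of the path, on geometries from B3LYP-D3(BJ)/def2-SVP. 25.5 kcal/mol at B3LYP-D3(BJ)/def2-SVP, 30.6 kcal/mol at ωB97M-V/def2-TZVP: this step's barrier moves by +5.1 kcal/mol between the two. For that change the class's median is +4.1 kcal/mol over 95 steps computed alike; eight of ten lie between +2.9 kcal/mol and +5.1 kcal/mol; this step lies at the upper edge of that span. In eight of ten or more of these steps the class's median, added to the barrier at B3LYP-D3(BJ)/def2-SVP, gave the barrier at ωB97M-V/def2-TZVP to within 1.2 kcal/mol: on a next step of the class computed alike allow for that much. On this step itself 25.5 kcal/mol with the median added gives 29.6 kcal/mol, 1.0 kcal/mol from the 30.6 kcal/mol at ωB97M-V/def2-TZVP: within that allowance; taken as it is, the barrier at B3LYP-D3(BJ)/def2-SVP misses that at ωB97M-V/def2-TZVP by 5.1 kcal/mol; this step is one of the 95 steps counted.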